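Here is the problem as it is set. Take the step `[H]/N=C(\C)[N+:3](C)([O-:8])[CH3:9]>>[H]/N=C(\C)[N:3](C)[O:8][CH3:9]`. How high is the barrier, and how long are C9-N3 and C9-O8 at the transition state? For the convention, energies are given in electronic energy at B3LYP-D3/TZVP in the gas phase, unless something else is named, and a barrier is counted from the reactant as the data set optimised it on its own. The energies are the RGD1 data set's own, at B3LYP-D3/TZVP; the set assigned the saddle point to this reaction with a trained classifier and reports no path followed from it at a DFT level; bond orders and charges are ours, at B3LYP-D3(BJ)/def2-SVP on the data set's geometries. The data set lists this step in the opposite direction: the side told here as the reactant is the one that it lists as the product, and the barrier told here is counted from the data set's own energies of the saddle point and of that side.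

Now the solution, and you begin with the drawings. In the reactant `[H]/N=C(\C)[N+:3](C)([CH3:9])[O-:8]` the nitrogen N3 carries a formal positive charge and four neighbours: the carbon of the imine group, two methyl groups, and the oxygen O8, which carries the formal negative charge. In the product `[H]/N=C(\C)[N:3](C)[O:8][CH3:9]` no formal charges are drawn. N3 has three neighbours, and the methyl carbon C9 sits on O8. Which bonds change? Two of them. C9-N3 breaks. C9-O8 forms. The nitrogen-oxygen bond is drawn single on both sides, so the methyl group has changed places between two atoms that are bonded to each other. What shape does that force on the transition state? The three reacting atoms, C9, N3 and O8, make a ring of three.

How high should the barrier be? The forecaster reasoned that a methyl group has no lone pair and no pi system of its own to lend. It pictured C9 as a largely cationic carbon bound to both heteroatoms, with its hydrogens flattened. The forecaster argued that the orbital binding C9 to nitrogen would have to turn toward oxygen while keeping hold of both, and that the acute angle of the small ring should cost energy. It thought that the imine group next to N3 could take up some of the lone-pair density building on nitrogen, and that this should help somewhat. The forecaster concluded that the cost of the bridging methyl would outweigh that help.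

For this case the calculation gives a barrier in electronic energy at B3LYP-D3/TZVP in the gas phase (above the reactant as the data set optimised it on its own) that comes to 54.1 kcal/mol. On the barrier: the blind forecast of 45.0 kcal/mol for the barrier in electronic energy at B3LYP-D3/TZVP in the gas phase (above the reactant as the data set optimised it on its own) lies 9.1 kcal/mol under the calculated value. Next to it the calculation gives a reaction energy of -18.1 kcal/mol in electronic energy at B3LYP-D3/TZVP in the gas phase (between the molecules of the two sides, each as the data set optimised it on its own). For the way back it gives a reverse barrier of 72.2 kcal/mol in electronic energy at B3LYP-D3/TZVP in the gas phase (above the product as the data set optimised it on its own).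

Where does C9 stand at the saddle point? The forecaster expected it to sit nearly symmetrically between the two heteroatoms, with both partial bonds stretched beyond ordinary single bonds. It reasoned that the anionic oxygen is the more nucleophilic end and would draw the methyl in, so the distance to nitrogen should be the slightly longer of the two.

The calculated saddle point shows 1.84 Å for C9-N3 and 1.90 Å for C9-O8 at the transition state. The guess that the distance to nitrogen would be the longer of the two does not hold. On the breaking bond: the forecast of 1.95 Å for C9-N3 is 0.11 Å longer than the calculated value and counts as a hit. On the forming bond: the forecast of 1.90 Å for C9-O8 is exactly the calculated value and counts as a hit.

What do the electrons say about that picture? A word on the scheme: the charges are IAO charges and the bond orders are of Wiberg's kind, in the IAO basis, at B3LYP-D3(BJ)/def2-SVP on the data set's geometries. The calculation gives a bond order of 0.47 for C9-N3 at the transition state and a bond order of 0.41 for C9-O8. On each bond's share of its change: C9-N3 stands at 50% of its change in bond order, and C9-O8 stands at 38% of its change in bond order. On the position of the saddle point: on average the two forming and breaking bonds stand at 44% of their change in bond order, and this is a central transition state. And is the bridging carbon cationic? The three ring atoms carry a charge of -0.15 e on C9 at the transition state, a charge of 0.07 e on N3 and a charge of -0.56 e on O8. In this scheme, the guess of a largely cationic carbon does not hold for the atom C9 itself.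

Answer: a barrier of 54.1 kcal/mol in electronic energy at B3LYP-D3/TZVP in the gas phase (above the reactant as the data set optimised it on its own); C9-N3 at 1.84 Å and C9-O8 at 1.90 Å at the transition state.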